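Which of all these numbers is really the barrier of this step?

Let us start with the bonds, read from `C[C:7](CC1CCCC1)=[O+:1][BH3-:4]>>C[C@@H:7](CC1CCCC1)[O:1][BH2:4]`: H4-C7 forms and B4-H4 breaks. In the same step, C7-O1 drops to a single bond. The step drawn here, read from left to right, is a hydride shift from boron to carbon in the Lewis adduct of a borane and a carbonyl compound. Look at the atoms around those bonds. C7 bears a methyl group and a methylene that links it to the cyclopentane ring. On the left, O1 carries a formal plus charge and B4 a formal minus charge, and on the right neither atom has a formal charge.

So what do we want to know? How high does the saddle point stand above the adduct on the left? How far does that figure move when the kind of energy changes, when the method changes, or when the medium changes? Each answer needs a stated convention, so here is ours. What follows is electronic energy at ωB97M-V/def2-TZVP on geometries from B3LYP-D3(BJ)/def2-SVP in the gas phase wherever nothing else is named, with each barrier counted from the reactant at its lowest located minimum.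

The bare electronic energy comes first, and the calculation gives a barrier in electronic energy above the reactant at its lowest located minimum at ωB97M-V/def2-TZVP//B3LYP-D3(BJ)/def2-SVP in the gas phase that comes to 15.6 kcal/mol. Now take the kinds of energy one at a time. Zero-point energy comes in next, and the saddle point then has a barrier in electronic energy with zero-point energy above the reactant at its lowest located minimum at ωB97M-V/def2-TZVP//B3LYP-D3(BJ)/def2-SVP in the gas phase that comes to 14.6 kcal/mol. Enthalpy brings a barrier in enthalpy above the reactant at its lowest located minimum at ωB97M-V/def2-TZVP//B3LYP-D3(BJ)/def2-SVP in the gas phase that comes to 14.6 kcal/mol. The step in free energy has a barrier in free energy (harmonic, 1 atm) above the reactant at its lowest located minimum at ωB97M-V/def2-TZVP//B3LYP-D3(BJ)/def2-SVP in the gas phase that comes to 14.1 kcal/mol.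

Soft vibrations can be treated another way. The treatment of low modes after Grimme gives each vibration an entropy between that of a harmonic oscillator and that of a free rotor, closer to the rotor the softer the vibration, while zero-point energy and enthalpy stay harmonic. With that treatment, the step has a barrier in free energy (low modes after Grimme, 1 atm) above the reactant at its lowest located minimum at ωB97M-V/def2-TZVP//B3LYP-D3(BJ)/def2-SVP in the gas phase that comes to 14.4 kcal/mol.

The standard state is the last choice of this kind. The harmonic treatment then gives a barrier in free energy (harmonic, 1 M) above the reactant at its lowest located minimum at ωB97M-V/def2-TZVP//B3LYP-D3(BJ)/def2-SVP in the gas phase that comes to 14.1 kcal/mol. The treatment of soft vibrations gives a barrier in free energy (low modes after Grimme, 1 M) above the reactant at its lowest located minimum at ωB97M-V/def2-TZVP//B3LYP-D3(BJ)/def2-SVP in the gas phase that comes to 14.4 kcal/mol.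

Now hold the structures still and change the method. On the geometries optimised at B3LYP-D3(BJ)/def2-SVP, the saddle point's and those of the minima on both sides, the barrier in electronic energy above the reactant at its lowest located minimum in the gas phase comes to 17.5 kcal/mol at B3LYP-D3(BJ)/def2-SVP, 16.0 kcal/mol at B3LYP-D3(BJ)/def2-TZVP, 16.4 kcal/mol at M06-2X/6-31G(d), 15.4 kcal/mol at ωB97X-D/6-311+G(d,p) and 15.6 kcal/mol at ωB97M-V/def2-TZVP. Three comparisons start from the level of the geometries. Set against B3LYP-D3(BJ)/def2-SVP, B3LYP-D3(BJ)/def2-TZVP//B3LYP-D3(BJ)/def2-SVP lowers the barrier, counted from the reactant at its lowest located minimum, by 1.5 kcal/mol, both in electronic energy in the gas phase. Likewise, set against B3LYP-D3(BJ)/def2-SVP, M06-2X/6-31G(d)//B3LYP-D3(BJ)/def2-SVP lowers the barrier, counted from the reactant at its lowest located minimum, by 1.1 kcal/mol, both in electronic energy in the gas phase. And set against B3LYP-D3(BJ)/def2-SVP, ωB97X-D/6-311+G(d,p)//B3LYP-D3(BJ)/def2-SVP lowers the barrier, counted from the reactant at its lowest located minimum, by 2.1 kcal/mol, both in electronic energy in the gas phase.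

The medium is the last thing we vary. Going from the gas phase to a conductor-like polarizable continuum model of acetonitrile at B3LYP-D3(BJ)/def2-SVP, in electronic energy, raises the barrier, counted from the reactant at its lowest located minimum, by 2.2 kcal/mol, and going from the gas phase to the SMD (solvation model based on density) continuum model of acetonitrile at B3LYP-D3(BJ)/def2-SVP, in electronic energy, raises the barrier, counted from the reactant at its lowest located minimum, by 2.9 kcal/mol. In the other solvent, going from the gas phase to a conductor-like polarizable continuum model of toluene at B3LYP-D3(BJ)/def2-SVP, in electronic energy, raises the barrier, counted from the reactant at its lowest located minimum, by 1.2 kcal/mol, and going from the gas phase to the SMD (solvation model based on density) continuum model of toluene at B3LYP-D3(BJ)/def2-SVP, in electronic energy, raises the barrier, counted from the reactant at its lowest located minimum, by 1.3 kcal/mol.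

Finally, where does the step lead?

The path ends with a reaction energy of -32.2 kcal/mol in electronic energy between the minima at the two ends of the path at B3LYP-D3(BJ)/def2-SVP in the gas phase. The step has a reaction energy of -32.2 kcal/mol in electronic energy between the minima at the two ends of the path at ωB97M-V/def2-TZVP//B3LYP-D3(BJ)/def2-SVP in the gas phase.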